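A: The forecaster thought of the azo bridge first on seeing the structures. Here is the step as drawn: `C1[C@@H]2[C@H]1[C@@H:5]1[CH:2]=[N:3][C@H:7]2[N:1]=[N:9]1>>C1[C@@H]2[C@H]1[CH:5]=[CH:2][N:3]=[CH:7]2.[N:9]#[N:1]`.

B: What holds that bridge in place?

A: N1 and N9 are doubly bonded to each other, N9 is bonded to C5 and N1 is bonded to C7. Two more bridges link the same two bridgehead carbons. One is the imine pair, with C2 on C5 and N3 on C7. The other is a pair of carbons of the cyclopropane.

B: And which bonds have to change?

A: C5-N9 and N1-C7 break, and the two nitrogens leave as `N#N`. What remains is the six-membered ring of `[CH:2]1=[CH:5][C@H]2C[C@H]2[CH:7]=[N:3]1`, with the cyclopropane still attached. In that ring C5-C2 rises to a double bond, C7-N3 rises to a double bond and N3-C2 drops to a single bond. The step drawn here, read from left to right, is a retro-Diels-Alder loss of dinitrogen from the bridged adduct of an azine and an alkene or allene.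

B: What did the forecaster make of the barrier?

A: The forecaster reasoned that N9-N1 would only have to tighten from a double to a triple bond. It expected C2 and N3 to take up the new conjugation as C5 and C7 became trigonal. It judged that the bridgehead carbons should flatten easily once the azo bridge departed. From these points it inferred a figure for the barrier.

B: And for the transition state?

A: The forecaster argued that a strongly downhill step should reach its transition state before the breaking bonds had stretched greatly. It pictured that transition state as early. It expected C5-N9 to be the longer of the two, since C5 should begin its double bond to C2 readily. The forecaster thought that C7 would trail because it was attached to the imine nitrogen.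

B: Then the geometry. Where do the two bonds start?

A: The optimised reactant has C5-N9 measuring 1.55 Å at the reactant end of the path and N1-C7 measuring 1.55 Å.

B: And at the saddle point?

A: The calculation locates it with a single imaginary frequency of 447i cm-1. The structure there shows C5-N9 measuring 1.77 Å at the transition state. The forecast of 2.15 Å for C5-N9 proved 0.38 Å too long. The second bond comes to N1-C7 measuring 1.73 Å. The forecast of 2.08 Å for N1-C7 proved 0.35 Å too long. Side by side, N1-C7 at the transition state, 1.73 Å, is shorter than C5-N9, 1.77 Å.

B: What does the imaginary mode do with them?

A: C5-N9 makes up 54% of the stretching of the two breaking bonds in the imaginary mode, and N1-C7 makes up 46% of the stretching of the two breaking bonds in the imaginary mode. By bond order is meant the Wiberg bond order in the IAO basis, by charge the IAO charge, at B3LYP-D3(BJ)/def2-SVP.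

B: How far along are they, then?

A: The saddle point carries C5-N9 with a bond order of 0.65 at the transition state and N1-C7 with a bond order of 0.67. In the ring the same structure has C5-C2 with a bond order of 1.16, C7-N3 with a bond order of 1.18 and N3-C2 with a bond order of 1.68. The departing nitrogens show N9-N1 with a bond order of 2.25.

B: And in terms of progress?

A: C5-N9 has covered 27% of the way to its product bond order, and N1-C7 has covered 25% of the way to its product bond order. The path runs in one stage, and along the path C5-N9 and N1-C7 change together. At the transition state, C5-N9 and N1-C7 are about equally far along. The two breaking bonds have made 26% of their change in bond order on average at the transition state. The blind forecast that the transition state would be early holds: this is an early transition state.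

B: Now the energies. On what footing?

A: The level is PBE0-D3(BJ)/def2-TZVP//B3LYP-D3(BJ)/def2-SVP in the gas phase, the energies are given in free energy (low modes after Grimme, 1 M) and a barrier is counted from the minimum at the reactant end of the path, unless something else is named.

B: What separates the two ends of the path?

A: The step comes out with a reaction energy of -42.9 kcal/mol in free energy (low modes after Grimme, 1 M) between the minima at the two ends of the path at PBE0-D3(BJ)/def2-TZVP//B3LYP-D3(BJ)/def2-SVP in the gas phase.

B: And the climb to the saddle point?

A: On the geometries optimised at B3LYP-D3(BJ)/def2-SVP, the saddle point's and those of the minima on both sides, the barrier in free energy (low modes after Grimme, 1 M) above the minimum at the reactant end of the path in the gas phase comes to 0.6 kcal/mol at B3LYP-D3(BJ)/def2-SVP, 2.6 kcal/mol at M06-2X/6-31G(d), 2.2 kcal/mol at M06-2X/def2-TZVP, 3.1 kcal/mol at PBE0-D3(BJ)/def2-SVP and 2.5 kcal/mol at PBE0-D3(BJ)/def2-TZVP. The blind forecast of 24.0 kcal/mol for the barrier in free energy (low modes after Grimme, 1 M) above the minimum at the reactant end of the path at PBE0-D3(BJ)/def2-TZVP//B3LYP-D3(BJ)/def2-SVP in the gas phase proved 21.5 kcal/mol too high.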